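`Cl[C:5]#[N+:2][O-:9].O=C1C=CC(=O)[CH:3]=[C:8]1Br`

Let us start with the bonds, and you can follow them by their labels. C5-C8 forms and O9-C3 forms. Those are the two new bonds, and they join `Cl[C:5]#[N+:2][O-:9]` to `O=C1C=CC(=O)[CH:3]=[C:8]1Br`. What has to give way for that? C5-N2 is drawn triple at the start and double at the end. C8-C3 drops to a single bond. No bond breaks outright as drawn.

Look at where the atoms sit. C5 carries the chlorine, N2 stands between C5 and O9, and O9 bears the formal negative charge. In the other molecule C8 carries the bromine and C3 a hydrogen, and both belong to a six-membered ring with two carbonyl groups. The product is `O=C1C=CC(=O)[C@H:3]2[O:9][N:2]=[C:5](Cl)[C@@:8]12Br`, in which the new ring shares the C8-C3 edge with the old one. At the saddle point the reacting atoms form a ring of five atoms.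

Where do the geometries come from? The saddle point and the minima on both sides were optimised at B3LYP-D3(BJ)/def2-SVP in the gas phase, and the remaining levels are single points on those structures. A word on conventions, and then the energies: unless something else is named, an energy here is an electronic energy at B3LYP-D3(BJ)/def2-SVP in the gas phase, and a barrier is counted from the separated molecules.

How high is the barrier at the geometry's own level? The calculation finds a barrier in electronic energy above the separated molecules at B3LYP-D3(BJ)/def2-SVP in the gas phase that comes to 3.4 kcal/mol. And what does the step give back? The answer is a reaction energy in electronic energy between the separate, relaxed molecules of the two sides at B3LYP-D3(BJ)/def2-SVP in the gas phase that comes to -39.9 kcal/mol.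

Now keep the basis set and take away the dispersion term from the name. You then get a barrier in electronic energy above the separated molecules at B3LYP/def2-SVP//B3LYP-D3(BJ)/def2-SVP in the gas phase that comes to 13.0 kcal/mol. As for the shift, set against B3LYP-D3(BJ)/def2-SVP, B3LYP/def2-SVP//B3LYP-D3(BJ)/def2-SVP raises the barrier, counted from the separated molecules, by 9.6 kcal/mol, both in electronic energy in the gas phase. With it comes a reaction energy in electronic energy between the separate, relaxed molecules of the two sides at B3LYP/def2-SVP//B3LYP-D3(BJ)/def2-SVP in the gas phase that comes to -31.4 kcal/mol.

What if you restore that term and exchange the basis set? Here the computed result is a barrier in electronic energy above the separated molecules at B3LYP-D3(BJ)/6-31G(d)//B3LYP-D3(BJ)/def2-SVP in the gas phase that comes to 1.7 kcal/mol. Beside it stands a reaction energy in electronic energy between the separate, relaxed molecules of the two sides at B3LYP-D3(BJ)/6-31G(d)//B3LYP-D3(BJ)/def2-SVP in the gas phase that comes to -44.4 kcal/mol. For the barrier's shift, set against B3LYP-D3(BJ)/def2-SVP, B3LYP-D3(BJ)/6-31G(d)//B3LYP-D3(BJ)/def2-SVP lowers the barrier, counted from the separated molecules, by 1.7 kcal/mol, both in electronic energy in the gas phase.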